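The question: what is the barrier of the step `C/[N+:4]([O-:2])=[CH:6]/c1cccs1.C[C:1]1=[CH:7]C1>>C[N:4]1[O:2][C@@:1]2(C)C[C@H:7]2[C@H:6]1c1cccs1`, and what does that number become when the level of theory changes while the structures stay the same?

Two bonds have to be made, C6-C7 and O2-C1, and the drawing shows none that breaks outright. C6-N4 drops to a single bond. C7-C1 drops to a single bond as well.

The structures show what these atoms carry. In the first partner, N4 bears a methyl group and a formal positive charge, and O2 bears the formal negative charge. C6 bears a thiophene ring. The second partner is a three-membered ring with one methyl group. Its double bond runs between C1 and C7, and the methyl group stands on C1. The product keeps that three-membered ring and has a new five-membered ring fused to it. Going round the new ring, one meets N4, O2, C1, C7 and C6. At the saddle point the reacting atoms form a ring of five atoms.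

As drawn, from left to right, this step is a 1,3-dipolar cycloaddition of a nitrone to an alkene. The group on the reacting carbon of the ring sits under the dipole's middle atom, and the ring that holds the reacting double bond points away from that atom.

Three questions stand open. How high is the saddle point? How does that height move from one level to the next? Where does the step end?

A height needs a convention: unless something else is named, barriers are counted from the complex of the two partners and given in electronic energy, in the gas phase, at ωB97M-V/def2-TZVP//B3LYP-D3(BJ)/def2-SVP. The calculation gives the step a barrier of 17.8 kcal/mol at ωB97M-V/def2-TZVP//B3LYP-D3(BJ)/def2-SVP in the gas phase, in electronic energy, above the complex of the two partners.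

Now the level of theory. Keeping the structures of the saddle point and of the minima on both sides as B3LYP-D3(BJ)/def2-SVP gave them, the barrier in electronic energy above the complex of the two partners in the gas phase is 15.1 kcal/mol at B3LYP-D3(BJ)/def2-SVP, 16.4 kcal/mol at M06-2X/6-31G(d), 16.8 kcal/mol at PBE0-D3(BJ)/def2-TZVP, 19.5 kcal/mol at ωB97X-D/6-311+G(d,p) and 17.8 kcal/mol at ωB97M-V/def2-TZVP.

The same values can also be read as shifts away from the level that made the geometries. In this reading, with B3LYP-D3(BJ)/def2-SVP as the reference, M06-2X/6-31G(d)//B3LYP-D3(BJ)/def2-SVP gives a barrier, counted from the complex of the two partners, that is 1.3 kcal/mol higher, in electronic energy in the gas phase. In the same way, with B3LYP-D3(BJ)/def2-SVP as the reference, PBE0-D3(BJ)/def2-TZVP//B3LYP-D3(BJ)/def2-SVP gives a barrier, counted from the complex of the two partners, that is 1.7 kcal/mol higher, in electronic energy in the gas phase. And once more, with B3LYP-D3(BJ)/def2-SVP as the reference, ωB97X-D/6-311+G(d,p)//B3LYP-D3(BJ)/def2-SVP gives a barrier, counted from the complex of the two partners, that is 4.4 kcal/mol higher, in electronic energy in the gas phase.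

That leaves the end of the path. The step has a -35.2 kcal/mol reaction energy at B3LYP-D3(BJ)/def2-SVP in the gas phase, in electronic energy, between the minima at the two ends of the path. The path shows a -44.5 kcal/mol reaction energy at ωB97M-V/def2-TZVP//B3LYP-D3(BJ)/def2-SVP in the gas phase, in electronic energy, between the minima at the two ends of the path.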